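Let us put the step on the board as drawn: `CC[N+:5](=[CH2:6])[C-:4](C#N)[C:9](C(OC)OC)=[O:8]>>CC[N:5]1[CH2:6][O:8][C:9](C(OC)OC)=[C:4]1C#N`. On the left, N5 carries an ethyl group and a formal positive charge, and it is double-bonded to C6, a methylene end. Its other neighbour, C4, carries the formal negative charge and holds a cyano group. C4 is also joined to C9, a carbonyl carbon with O8 as its oxygen. C9 bears a further carbon with two methoxy groups on it. Now we read across to the right. C6-O8 forms as the new bond. N5-C6 drops to a single bond, C9-O8 drops to a single bond, and C4-C9 rises to a double bond. The product as drawn has a five-membered ring, and the cyano group stays on C4.

As drawn, from left to right, this step is a ring closure of an acyl azomethine ylide to a 4-oxazoline.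

So what is the barrier of this step? One saddle point can be quoted as several correct numbers, so which kind of energy are we talking about, and where does the count begin? How far does the number move as we go from one kind of energy to the next?

The setting, unless another is named: electronic energy, ωB97M-V/def2-TZVP//B3LYP-D3(BJ)/def2-SVP, the gas phase, with a barrier measured from the reactant at its lowest located minimum. For this closure the calculation finds a 6.7 kcal/mol barrier at ωB97M-V/def2-TZVP//B3LYP-D3(BJ)/def2-SVP in the gas phase, in electronic energy, above the reactant at its lowest located minimum.

Let us walk along the kinds of energy from there. Zero-point energy comes next, and with it we have a 6.8 kcal/mol barrier at ωB97M-V/def2-TZVP//B3LYP-D3(BJ)/def2-SVP in the gas phase, in electronic energy with zero-point energy, above the reactant at its lowest located minimum. Enthalpy brings us to a 6.3 kcal/mol barrier at ωB97M-V/def2-TZVP//B3LYP-D3(BJ)/def2-SVP in the gas phase, in enthalpy, above the reactant at its lowest located minimum.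

Then comes the quantity that enters the rate constant of a step: the difference between the saddle point and the starting minimum with the thermal terms included. Here we arrive at a 7.8 kcal/mol barrier at ωB97M-V/def2-TZVP//B3LYP-D3(BJ)/def2-SVP in the gas phase, in free energy (harmonic, 1 atm), above the reactant at its lowest located minimum. We can also set this kind of energy directly against the electronic energy: the barrier, counted from the reactant at its lowest located minimum, rises by 1.1 kcal/mol when free energy (harmonic, 1 atm) takes the place of electronic energy at B3LYP-D3(BJ)/def2-SVP in the gas phase.

The low modes get their own treatment next, which leaves us with a 7.4 kcal/mol barrier at ωB97M-V/def2-TZVP//B3LYP-D3(BJ)/def2-SVP in the gas phase, in free energy (low modes after Grimme, 1 atm), above the reactant at its lowest located minimum. The last item among the kinds is the standard state. On the molar standard state, the calculation has a 7.8 kcal/mol barrier at ωB97M-V/def2-TZVP//B3LYP-D3(BJ)/def2-SVP in the gas phase, in free energy (harmonic, 1 M), above the reactant at its lowest located minimum. The low-mode treatment on that same standard state gives a 7.4 kcal/mol barrier at ωB97M-V/def2-TZVP//B3LYP-D3(BJ)/def2-SVP in the gas phase, in free energy (low modes after Grimme, 1 M), above the reactant at its lowest located minimum.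

Now, where do we stand when we start counting? So far our zero has been the lowest minimum of the reactant. The path itself begins at a minimum of its own, and that is a second starting point. From that one we read a 6.3 kcal/mol barrier at ωB97M-V/def2-TZVP//B3LYP-D3(BJ)/def2-SVP in the gas phase, in electronic energy, above the minimum at the reactant end of the path.

And where does the step lead? The step has a reaction energy of -10.0 kcal/mol at ωB97M-V/def2-TZVP//B3LYP-D3(BJ)/def2-SVP in the gas phase, in electronic energy, between the minima at the two ends of the path. The step also has a reaction energy of -3.8 kcal/mol at B3LYP-D3(BJ)/def2-SVP in the gas phase, in electronic energy, between the minima at the two ends of the path.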